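`COC(=O)[C:9]1=[C:3](C(=O)OC)[C@H:4]2CC[C@@H:5]1[C:2]2=[O:6]`

I start with the drawing. C2 is a ketone carbon: it carries O6 and is bonded to C4 and C5. C2 has no other neighbour. C4 is bonded to C3, and C5 is bonded to C9. C3 and C9 share a ring double bond, and each of them bears a methyl ester group. A chain of two methylene groups also joins C4 and C5. C4 and C5 each carry one hydrogen. So C4 and C5 are the two ring junctions, and three bridges run between them: C2 alone, C3 with C9, and the two methylene groups.

Now the step as drawn: `COC(=O)[C:9]1=[C:3](C(=O)OC)[C@H:4]2CC[C@@H:5]1[C:2]2=[O:6]>>COC(=O)[C:9]1=[CH:5]CC[CH:4]=[C:3]1C(=O)OC.[C-:2]#[O+:6]`.

The step drawn here, read from left to right, is a cheletropic loss of carbon monoxide from a cyclic ketone to a diene.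

I read the changes off the two sides. C4-C2 breaks. C5-C2 breaks. C2 leaves with O6 as carbon monoxide, and C2-O6 rises to a triple bond. C4-C3 rises to a double bond. C9-C5 rises to a double bond. C3-C9 drops to a single bond. The two ester groups stay on C3 and C9. The two methylene groups stay between C4 and C5. The ring that remains has six atoms. Carbon monoxide is one product, and the ring with both ester groups is the other.

I fix my terms now. Here the level is B3LYP-D3(BJ)/def2-SVP in the gas phase, energies are told in electronic energy and a barrier is measured from the minimum at the reactant end of the path, save where something else is named. Bond orders are Wiberg bond orders in the IAO basis.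

I follow the path from the reactant end, and I begin with C4-C2 and C5-C2. At 1% of the stretch of the path in which the bonds change, the electronic energy at B3LYP-D3(BJ)/def2-SVP in the gas phase is 7.4 kcal/mol above the minimum at the reactant end of the path, with C4-C2 at 1.61 Å (bond order 0.86), C5-C2 at 1.61 Å (0.85).

Do C4-C2 and C5-C2 change together or one after the other? Along the path C5-C2 and C4-C2 change together. Along the path the bonds change in one stage.

Where is each of these two bonds half changed? C4-C2 is half changed at 45% of the stretch of the path in which the bonds change, and C5-C2 is half changed at 44% of that stretch.

Where does the transition state lie? The transition state lies at 49% of that stretch.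

Is that transition state early, central or late? Early or late is judged here by the bond orders: on average the two breaking bonds have come 57% of their way at the transition state (early under 40%, late over 60%), which makes it central; the place on the way, in per cent of the stretch, is a second measure.

How high does it stand? The calculation gives a barrier that comes to 32.4 kcal/mol in electronic energy above the minimum at the reactant end of the path at B3LYP-D3(BJ)/def2-SVP in the gas phase. Beside it stands a barrier that comes to 35.4 kcal/mol in electronic energy above the minimum at the reactant end of the path at ωB97M-V/def2-TZVP//B3LYP-D3(BJ)/def2-SVP in the gas phase.

What do C4-C2 and C5-C2 look like at that point? At 49% of the stretch of the path in which the bonds change, the electronic energy at B3LYP-D3(BJ)/def2-SVP in the gas phase is 32.4 kcal/mol above the minimum at the reactant end of the path, with C4-C2 at 2.10 Å (bond order 0.39), C5-C2 at 2.11 Å (0.38).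

At 49% of that stretch the path is not yet at its end: the energy there lies 28.1 kcal/mol above the minimum at the product end of the path. The step comes with a reaction energy that comes to 4.3 kcal/mol in electronic energy between the minima at the two ends of the path at B3LYP-D3(BJ)/def2-SVP in the gas phase.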